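`[Au+:2]<-1(<-[P:1](C(C)C)(C(C)C)C(C)C)<-[C:4](#[C:5]1c1c([NH2:3])cc(O)c(c1)C(=O)/C=C/c1csc2c1cccc2)C>>[Au:2](<-[P:1](C(C)C)(C(C)C)C(C)C)[C:5]1c2c(cc(O)c(C(=O)/C=C/c3c4ccccc4sc3)c2)[NH2+:3][C:4]=1C`. I begin at the far end, at the benzothiophene. Its thiophene ring carries a chain with a carbon-carbon double bond, and that chain ends in a ketone on a benzene ring. This ring holds a hydroxyl group and the amino nitrogen N3. The ring carbon next to the one with N3 holds C5. C5 is triple-bonded to C4, and C4 carries a methyl group. Now I reach the metal. An arrow in the drawing shows a ligand atom that lends electrons to the metal, and neighbouring carbons with arrows are held side-on as one unit. Here C4 and C5 form that unit on Au2. At the start Au2 bears triisopropylphosphine. Behind both geometries and energies stands OrbMol v2, which is a neural network potential. By the drawing, C4-N3 forms while Au2-C4 breaks. What happens here is the attack of an ortho heteroatom on an aryl alkyne bound to gold. In the end form, N3, C4, C5 and two benzene carbons make a five-membered ring, and Au2 sits on C5.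

How far apart are C4 and N3 at the top? At the saddle point C4-N3 is 2.30 Å, after the step 1.53 Å. Does Au2 let go of C4 and settle on C5? Before the step Au2-C4 is 2.28 Å, at the transition state 2.83 Å, after the step 3.13 Å. Au2-C5 moves from 2.26 Å before the step to 2.11 Å at the transition state and to 2.07 Å after the step. What happens to the triple bond? C5-C4 is 1.23 Å before the step, 1.26 Å at the transition state and 1.33 Å after the step. Does the angle at C5 open? The angle Au2-C5-C4 reads 111° in the transition state, against 75° before the step and 132° after the step. Does the phosphine stay in place? Au2-P1 runs from 2.32 Å before the step to 2.31 Å at the saddle point and to 2.33 Å after the step. The angle P1-Au2-C5 passes from 172° at the saddle point to 174° after the step.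

Now I turn to the energies. OrbMol v2 approximates ωB97M-V/def2-TZVPD, and a small network trained at this level on like steps corrected the electronic energies. The system is a singly charged cation, computed without a counterion. Gas-phase electronic energy is meant, measured from the starting form. The step takes a climb of 16.1 kcal/mol to the saddle point. The barrier comes from a single initial conformer. The end lies 2.6 kcal/mol below the start. That leaves 18.7 kcal/mol for the reverse step. The electronic energies hold no zero-point energy. The earlier and later steps of the cycle were left out.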